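`N#Cc1cc[c:6]([C:5](=O)[N:4]=[N+:9]=[N-:3])cc1>>N#Cc1cc[c:6]([N:4]=[C:5]=O)cc1.[N:9]#[N:3]`

`COc1cccc[c:6]1[C:5](=O)[N:4]=[N+:9]=[N-:3]>>COc1cccc[c:6]1[N:4]=[C:5]=O.[N:9]#[N:3]`

Read from left to right, both reactions drawn here are of one class: each is a Curtius rearrangement.

What stays the same in both: an acyl azide on a benzene ring, and the atoms that react. C6 is the ring carbon carrying the carbonyl carbon C5. C5 holds its oxygen and N4, and the azide chain runs N4, N9, N3. One bond forms, C6-N4, and two bonds break, C6-C5 and N4-N9. C5-N4 rises to a double bond. N9-N3 rises to a triple bond and leaves as dinitrogen. The carbonyl oxygen stays on C5 the whole way.

One group is changed, and it sits on the ring, on no reacting atom. The 4-cyanophenyl member has a cyano group on the ring carbon para to C6, straight across the ring from it. The 2-methoxyphenyl member has a methoxy group on the ring carbon ortho to C6, bonded directly to it, so this group stands next to an atom that gains one bond and loses another. Each member gives an aryl isocyanate, with the chain running C6, N4, C5, oxygen, and each gives dinitrogen as the second product: 4-cyanophenyl isocyanate in one case, 2-methoxyphenyl isocyanate in the other.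

Every barrier below is computed at B3LYP-D3(BJ)/def2-SVP in the gas phase; which barrier is the lower is said only for gaps over 1.0 kcal/mol; the geometries come from B3LYP-D3(BJ)/def2-SVP for both kinds of energy, the harmonic frequencies from the same level; the two barriers have the same kind of zero: the reactant at its lowest located minimum; to get the zero-point-corrected energy, the harmonic vibrations' zero-point energy is added to the electronic energy. In electronic energy the barrier is 41.0 kcal/mol for the 4-cyanophenyl member and 36.2 kcal/mol for the 2-methoxyphenyl member; the 2-methoxyphenyl member's is the lower by 4.8 kcal/mol. In the zero-point-corrected energy one finds a barrier of 37.8 kcal/mol for the 4-cyanophenyl member and of 33.2 kcal/mol for the 2-methoxyphenyl member; the gap is 4.6 kcal/mol, and the lower barrier is the 2-methoxyphenyl member's. Going from electronic energy to the zero-point-corrected energy, the barrier of the 4-cyanophenyl member moves by -3.2 kcal/mol, that of the 2-methoxyphenyl member by -3.0 kcal/mol; the gap between the two, counted as the 2-methoxyphenyl member's barrier less the 4-cyanophenyl member's, changes from -4.8 kcal/mol to -4.6 kcal/mol, by 0.2 kcal/mol. Across 297 counted pairs of 203 reactions in this class, the same change of the kind of energy moves a barrier by 3.0 kcal/mol in the median and a pair's gap by 0.1 kcal/mol, sizes without sign; eight of ten gaps move by 0.2 kcal/mol or less; among the 146 pairs with a called gap in electronic energy the order is the same in the zero-point-corrected energy for 141, the other way round for none and too close to call for 5; this pair is one of those counted. Where a further pair of the class comes in, the gap in electronic energy stands for the gap in the zero-point-corrected energy, give or take 0.2 kcal/mol in eight cases of ten; against a gap's 0.1 kcal/mol, a barrier's own median move is 3.0 kcal/mol: twice as much or more; how true the harmonic treatment is lies outside these numbers. For this pair the gap's move is 0.2 kcal/mol: within the 0.2 kcal/mol that covers eight cases of ten; and the order stands: the lower barrier is the 2-methoxyphenyl member's in electronic energy and in the zero-point-corrected energy.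

How often such an estimate holds was counted on some computed cases of the class; for further cases it may hold less often.

Outside that comparison, on the same geometries, the more reliable ωB97M-V/def2-TZVP gives electronic barriers of 31.9 kcal/mol for the 4-cyanophenyl member and 27.3 kcal/mol for the 2-methoxyphenyl member.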